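Which bonds have to be made and broken in `COC(=O)Oc1cccc([C:6]#[N+:8][S-:4])c1.C[CH:3]=[CH2:9]>>COC(=O)Oc1cccc([C:6]2=[N:8][S:4][C@@H:3](C)[CH2:9]2)c1`?

The step drawn here, read from left to right, is a 1,3-dipolar cycloaddition of a nitrile sulfide to an alkene.

Two bonds form, C6-C9 and S4-C3, and no pair of bonded atoms comes apart. The other changes lie in bonds that stay in place: C6-N8 is drawn triple on the left and double on the right, and C9-C3 drops to a single bond.

Now take the two molecules on the left in turn. The nitrile sulfide is a chain of three atoms: C6 carries the benzene ring, N8 bears a formal positive charge and S4 a formal negative charge. The benzene ring has a second substituent, a methyl carbonate group attached through oxygen, and it stands meta to C6. The alkene is propene. C3 is its inner carbon, with one hydrogen and the methyl group, and C9 is the methylene end. Sulfur therefore ends up on the carbon with the methyl group, while the methylene end ends up on the carbon that carries the benzene ring.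

On the right, C6, N8, S4, C3 and C9 make up a five-membered ring, and neither N8 nor S4 bears a formal charge. C3 is now a stereocentre, drawn as one configuration, with S4, C9, the methyl group and one hydrogen around it.

Each barrier stands above the separated molecules; barriers are told in electronic energy, at B3LYP-D3(BJ)/def2-SVP; nothing was optimised in a solvent model: the gas-phase geometries are kept, and the energy in such a model is computed on them as they are. For this step the calculation gives a barrier of 4.3 kcal/mol in the gas phase and of 5.4 kcal/mol in a conductor-like polarizable continuum model of toluene; that makes a shift of +1.1 kcal/mol. Looking at all 570 counted steps of this class, a median shift of +1.4 kcal/mol is found, and a span of +0.9 kcal/mol to +2.3 kcal/mol for eight of ten; this step, itself counted, lies within that span. As for a further step of this class, its barrier in the gas phase plus 1.4 kcal/mol stands for the one in the conductor-like model of toluene, plus or minus 0.9 kcal/mol, the span's greatest distance from the median; that margin is on the change of medium alone; at 0.9 kcal/mol the margin is over half of the median's 1.4 kcal/mol: the rule says which way the barrier shifts rather than how far. Carried out on this step, the rule gives 4.3 kcal/mol plus 1.4 kcal/mol, that is 5.7 kcal/mol; computed in the conductor-like model of toluene, the barrier is 5.4 kcal/mol, a distance of 0.3 kcal/mol, inside the margin; with nothing added the gap would be 1.1 kcal/mol.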